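Let us begin with what the forecaster could see: two drawn molecules and the bonds that change between them. It saw no number from the calculation, neither an energy nor a length. So we put on the board what it had: `[CH2:6]=[N+:4]=[N-:8].O=[N+]([O-])c1ccc(C[C:7]#[CH:2])cc1>>O=[N+]([O-])c1ccc(C[C:7]2=[CH:2][N:8]=[N:4][CH2:6]2)cc1`.

The step drawn here, read from left to right, is a 1,3-dipolar cycloaddition of a diazo compound to an alkyne.

Partner A is `[CH2:6]=[N+:4]=[N-:8]`, which bears N4, C6 and N8, and partner B is `[CH:2]#[C:7]Cc1ccc([N+](=O)[O-])cc1`, which bears C2 and C7. We read the atoms off the drawing. C6 is the carbon end of the diazo unit, N4 its central nitrogen and N8 its terminal nitrogen. C7 is the internal alkyne carbon and carries the methylene that links it to the nitrophenyl ring. C2 is the terminal alkyne carbon and carries one hydrogen. Two bonds form, C6-C7 and N8-C2, so a ring of five atoms closes, made of C6, C7, C2, N8 and N4. C6-N4 drops to a single bond, and C7-C2 is drawn triple on the left and double on the right.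

Now the reasoning from these structures. The forecaster reasoned that the substituent on C7 would do little electronically but would get in the way of the incoming C6. It judged the nitro group too remote to reach the reacting atoms. It expected a barrier somewhat above that of the same addition with no substituent. The forecaster reasoned that C6 should be the better nucleophile and that the alkyne should be polarized to accept it. It expected C6-C7 to be the more advanced bond and N8-C2 to be the longer of the two distances. The forecaster judged that both new bonds would still be long against their final lengths, that the alkyne would have only begun to bend and that the ring would already be organized. It concluded that the transition state would be central.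

Now we turn to the calculation, and to the climb: unless something else is named, an energy here is an electronic energy at ωB97M-V/def2-TZVP on geometries from B3LYP-D3(BJ)/def2-SVP in the gas phase and a barrier is counted from the complex of the two partners. We start with the frontier orbitals. Partner A offers the HOMO of partner A at -6.1 eV at B3LYP-D3(BJ)/def2-SVP, and partner B offers the LUMO of partner B at -2.5 eV at B3LYP-D3(BJ)/def2-SVP. On the other pairing, partner B has the HOMO of partner B at -7.5 eV at B3LYP-D3(BJ)/def2-SVP, and partner A has the LUMO of partner A at -1.4 eV at B3LYP-D3(BJ)/def2-SVP. The gap from the HOMO of partner B to the LUMO of partner A at B3LYP-D3(BJ)/def2-SVP, 6.2 eV, is larger than the gap from the HOMO of partner A to the LUMO of partner B at B3LYP-D3(BJ)/def2-SVP, 3.6 eV.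

What does it cost to bring the partners into their saddle-point shapes? Bending partner A takes an electronic distortion energy of partner A of 17.1 kcal/mol at B3LYP-D3(BJ)/def2-SVP in the gas phase. For partner B the bill is an electronic distortion energy of partner B of 10.6 kcal/mol at B3LYP-D3(BJ)/def2-SVP in the gas phase. Against these two costs stands an electronic interaction energy of -14.4 kcal/mol between the two distorted partners at the transition state at B3LYP-D3(BJ)/def2-SVP in the gas phase. The 17.1 kcal/mol of electronic energy to distort partner A, the 10.6 kcal/mol of electronic energy to distort partner B and the electronic interaction energy of -14.4 kcal/mol between them add up to the barrier of 13.3 kcal/mol in electronic energy above the separated molecules at B3LYP-D3(BJ)/def2-SVP in the gas phase.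

Back on the scale we set at the start, the step needs a barrier of 20.7 kcal/mol at ωB97M-V/def2-TZVP//B3LYP-D3(BJ)/def2-SVP in the gas phase, in electronic energy, above the complex of the two partners. The blind forecast of 19.0 kcal/mol for the barrier in electronic energy above the complex of the two partners at ωB97M-V/def2-TZVP//B3LYP-D3(BJ)/def2-SVP in the gas phase came out 1.7 kcal/mol too low, which counts as a hit.

We go on to the geometry of the saddle point. The optimised structure has a C6-C7 distance of 2.24 Å at the transition state. The forecast of 2.25 Å for C6-C7 came out 0.01 Å too long, which counts as a hit. The second new bond shows an N8-C2 distance of 2.33 Å. The forecast of 2.40 Å for N8-C2 came out 0.07 Å too long, which counts as a hit.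

For comparison, the closed ring has a C6-C7 distance of 1.49 Å at the product end of the path and an N8-C2 distance of 1.43 Å. Over the whole step the calculation has a -52.2 kcal/mol reaction energy at ωB97M-V/def2-TZVP//B3LYP-D3(BJ)/def2-SVP in the gas phase, in electronic energy, between the minima at the two ends of the path. Along the path the bonds change in one stage.

How far have the bonds come at the saddle point? We need a measure for that: charges are IAO charges and bond orders are Wiberg bond orders in the IAO basis, at B3LYP-D3(BJ)/def2-SVP. The new bonds carry a C6-C7 bond order of 0.32 at the transition state and an N8-C2 bond order of 0.26. Inside the old framework we read a C6-N4 bond order of 1.32, a C7-C2 bond order of 2.56 and an N4-N8 bond order of 2.31. Between the partners, partner A has given up 0.10 e of charge at the transition state, and partner B has taken up 0.10 e of charge at the transition state. C6-C7 stands at 31% of its change in bond order at the transition state, and N8-C2 stands at 24% of its change in bond order. The two forming bonds have made 27% of their change in bond order on average, and the calculation adds a synchronicity of 0.87 at the transition state.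

The blind forecast that the transition state would be central does not hold: the transition state is early.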